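`C/[N+:2]([CH2-:3])=[CH:10]\[C:8](C)=O.c1cncc([C:6]#[CH:7])c1>>C[N:2]1[CH2:3][C:6](c2cccnc2)=[CH:7][C@H:10]1[C:8](C)=O`

`C/[N+:2]([CH2-:3])=[CH:10]\[C:8](C)=[O:5].FC(F)(F)[C:6]#[CH:7]>>C[N:2]1[CH2:3][C:6](C(F)(F)F)=[CH:7][C@@H:10]1[C:8](C)=[O:5]`

The two reactions shown share their class: either one, taken from left to right as drawn, is a 1,3-dipolar cycloaddition of an azomethine ylide to an alkyne.

The same azomethine ylide stands on the left-hand side of the 3-pyridyl member and of the trifluoromethyl member. Its nitrogen N2 carries a methyl group, the methylene end C3 and a double bond to C10, and C10 bears the carbonyl carbon C8, which has a methyl group of its own. N2 is drawn with a positive formal charge and C3 with a negative one. Beside the ylide stands a terminal alkyne, with C7 as the carbon that bears hydrogen and C6 as the carbon that carries the group. On the right-hand side of each reaction stands one neutral molecule with a five-membered ring of N2, C3, C6, C7 and C10. Two bonds are new on the right: C10-C7 and C3-C6. C7-C6 drops from a triple to a double bond. N2 and C10 are joined by a single bond on the right, and the two formal charges are gone. No bond is lost outright. The one group that differs is the substituent on C6: a 3-pyridyl group, joined through a ring carbon, in the 3-pyridyl member, and a trifluoromethyl group, joined through its carbon, in the trifluoromethyl member. On the left it sits on the alkyne carbon C6. On the right it sits on the ring carbon C6, an atom of the new bond C3-C6 and of the ring double bond to C7.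

A difference of 1.0 kcal/mol or less is too close to call; above that, the lower reaction energy is the more negative or less positive one; both reaction energies are defined alike: the difference between the separate, relaxed molecules of the two sides, with the left-hand side subtracted; neither the kind of energy nor the level changes: each number is an electronic reaction energy at B3LYP-D3(BJ)/def2-SVP; the same structures, those optimised in the gas phase, are used in both media.

The 3-pyridyl member's reaction energy in the gas phase amounts to -71.3 kcal/mol, the trifluoromethyl member's to -78.5 kcal/mol; the difference comes to 7.2 kcal/mol, and the lower value belongs to the trifluoromethyl member.

For the reaction energy in a conductor-like polarizable continuum model of toluene the calculation returns -69.3 kcal/mol for the 3-pyridyl member and -76.4 kcal/mol for the trifluoromethyl member; the difference comes to 7.1 kcal/mol, and the lower value belongs to the trifluoromethyl member.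

The difference, the trifluoromethyl member's reaction energy less the 3-pyridyl member's, is what a formal exchange would cost or give: the trifluoromethyl member's reaction forwards together with the 3-pyridyl member's backwards.

The shifts from the gas phase to the conductor-like model of toluene are +2.0 kcal/mol (the 3-pyridyl member) and +2.1 kcal/mol (the trifluoromethyl member); the difference was -7.2 kcal/mol and becomes -7.1 kcal/mol: a change of 0.1 kcal/mol.

In this class, where 545 pairs of 374 reactions are counted, one reaction energy shifts by 2.3 kcal/mol and a pair's difference by 0.4 kcal/mol (median sizes); in eight pairs out of ten the difference changes by 0.8 kcal/mol at most; of 468 pairs with a lower member in the gas phase, that member is still the lower in the conductor-like model of toluene in 462, the other one in none, and the call is too close in 6; this pair is part of that count.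

If the pair is a new one of this class, take the difference in the conductor-like model of toluene to be its value in the gas phase: within 0.8 kcal/mol of that value eight times out of ten; the lower member stays the lower in 462 of 468 pairs that can be ranked; the 0.4 kcal/mol of a difference compares with 2.3 kcal/mol for a reaction energy on its own: at least double; whether the continuum model is right in itself, these counts do not say.

This pair's own difference changes by 0.1 kcal/mol between the two settings, within the rule's 0.8 kcal/mol; in the gas phase as in the conductor-like model of toluene, the lower reaction energy belongs to the trifluoromethyl member.

How often such an estimate holds was counted on some computed cases of the class; for further cases it may hold less often.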